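Note to self: one saddle point, several barrier numbers, so keep them straight. In `c1coc([C:5]2=[CH:7][C@H:1]3O[C@@H:3]2[CH:6]=[CH:4]3)n1` an oxazole ring is attached to C5 through the ring carbon between its oxygen and nitrogen. C5 is double-bonded to C7, and C7 carries one hydrogen. Each of these two alkene carbons has a bridgehead neighbour: C3 on C5, C1 on C7. An oxygen bridge links C1 and C3. The other double bond, C4-C6, carries one hydrogen on each carbon, with C6 attached to C3 and C4 attached to C1. The oxazole ring therefore stands on a neighbour of C3, while the matching neighbour of C1, which is C7, has a hydrogen.

Now the whole change: `c1coc([C:5]2=[CH:7][C@H:1]3O[C@@H:3]2[CH:6]=[CH:4]3)n1>>[CH:4]#[CH:6].c1coc(-[c:5]2[cH:3]o[cH:1][cH:7]2)n1`. C3-C6 and C1-C4 break, two bonds in all. C4-C6 rises to a triple bond and leaves as the small product. In the Kekulé drawing of the furan, C3-C5 and C7-C1 gain double-bond character, and C5-C7 drops to a single bond.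

As drawn, from left to right, this step is a retro-Diels-Alder loss of an alkyne from a 7-oxanorbornadiene to a furan.

What stays open from the drawing alone? How high is the saddle point above the reactant? Does that figure stay put when the geometries are fixed and only the method for the energy changes? And where does the path end relative to its start?

Convention for these notes: energies are given in electronic energy at ωB97M-V/def2-TZVP//B3LYP-D3(BJ)/def2-SVP in the gas phase, unless something else is named, and a barrier is counted from the reactant at its lowest located minimum. For this step the calculation finds a 41.9 kcal/mol barrier in electronic energy above the reactant at its lowest located minimum at ωB97M-V/def2-TZVP//B3LYP-D3(BJ)/def2-SVP in the gas phase.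

That is the reference figure, tied to one method on one set of structures. Next, keep the geometries fixed and swap only the energy evaluation. Side by side, keeping the structures of the saddle point and of the minima on both sides as B3LYP-D3(BJ)/def2-SVP gave them, the barrier in electronic energy above the reactant at its lowest located minimum in the gas phase is 37.2 kcal/mol at B3LYP-D3(BJ)/def2-SVP, 39.5 kcal/mol at B3LYP/6-31G(d), 41.7 kcal/mol at PBE0-D3(BJ)/def2-TZVP, 42.8 kcal/mol at ωB97X-D/6-311+G(d,p) and 41.9 kcal/mol at ωB97M-V/def2-TZVP.

Each alternative can also be read as a shift away from the energy of the method that made the geometries. Taking the entries in turn, in electronic energy in the gas phase, the change from B3LYP-D3(BJ)/def2-SVP to B3LYP/6-31G(d)//B3LYP-D3(BJ)/def2-SVP raises the barrier, counted from the reactant at its lowest located minimum, by 2.3 kcal/mol. Next, in electronic energy in the gas phase, the change from B3LYP-D3(BJ)/def2-SVP to PBE0-D3(BJ)/def2-TZVP//B3LYP-D3(BJ)/def2-SVP raises the barrier, counted from the reactant at its lowest located minimum, by 4.5 kcal/mol. Then, in electronic energy in the gas phase, the change from B3LYP-D3(BJ)/def2-SVP to ωB97X-D/6-311+G(d,p)//B3LYP-D3(BJ)/def2-SVP raises the barrier, counted from the reactant at its lowest located minimum, by 5.7 kcal/mol.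

Last question: where does the step lead? The products are `C#C` and `c1coc(-c2ccoc2)n1`. The step has a reaction energy of 8.7 kcal/mol in electronic energy between the minima at the two ends of the path at B3LYP-D3(BJ)/def2-SVP in the gas phase. It has a reaction energy of 12.3 kcal/mol in electronic energy between the minima at the two ends of the path at ωB97M-V/def2-TZVP//B3LYP-D3(BJ)/def2-SVP in the gas phase.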